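`C=C[C@@H:2]([O:1][CH:8]=[CH2:6])[CH:9]=[CH2:7]`

Both ethers carry the same reacting skeleton: an oxygen, O1, joined on one side to the vinyl carbon C8 and on the other to the allylic carbon C2. In the course of the step O1-C2 breaks and C6-C7 forms, through a boat-shaped ring of six atoms. The written reaction of the vinyl member is `C=C[C@@H:2]([O:1][CH:8]=[CH2:6])[CH:9]=[CH2:7]>>C=C/[CH:2]=[CH:9]/[CH2:7][CH2:6][CH:8]=[O:1]`, and that of the phenyl member is `c1ccc([C@H:2]([O:1][CH:8]=[CH2:6])[CH:9]=[CH2:7])cc1>>c1ccc(/[CH:2]=[CH:9]/[CH2:7][CH2:6][CH:8]=[O:1])cc1`. The one position that varies is the group on C2, an atom that gives up its bond to oxygen and becomes one end of a new double bond in the product.

From the structures alone, the forecaster reasoned that a conjugating group on C2 should help the carbon that is parting from oxygen. It expected the vinyl group to offer its pi system at no cost. The phenyl ring, it thought, would delocalize only by disturbing its sextet, and should therefore help somewhat less. The forecaster also argued that the boat shape would suit the slim group better than the broad ring. Both arguments were expected to point the same way.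

For what comes next, energies are given in electronic energy at M06-2X/def2-TZVP//B3LYP-D3(BJ)/def2-SVP in the gas phase, unless something else is named, and a barrier is counted from the reactant at its lowest located minimum. At this level of theory, the barrier of the vinyl member lies 1.7 kcal/mol below that of the phenyl member. On the direction: the forecast that the vinyl member would have the lower barrier holds: the barrier for the phenyl member, 36.5 kcal/mol, is higher than that for the vinyl member, 34.8 kcal/mol. On the size of the gap: the forecast of 1.5 kcal/mol for the gap by which the vinyl member would lie below the other came out 0.2 kcal/mol too small, which counts as a hit.

The transition states come next, and here charges are IAO charges and bond orders are Wiberg bond orders in the IAO basis, at B3LYP-D3(BJ)/def2-SVP. The varied group stands on C2. O1-C2 is the bond to ask about at the outset. In the calculation, at the transition state of the vinyl member, O1-C2 is further along than C6-C7, and at the transition state of the phenyl member, O1-C2 is further along than C6-C7. As to its place along the path, this level gives that the transition state is central in both members. Setting the remaining descriptors side by side, the calculation finds that the two members are about the same in the mean share of their change in bond order that the two forming and breaking bonds have made, the charge on C6, the charge on O1, the charge on C2, the charge on C7 and the synchronicity, all at the transition state.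

What remains is where each step ends. At this level, the reaction energy in electronic energy between the separate, relaxed molecules of the two sides at M06-2X/def2-TZVP//B3LYP-D3(BJ)/def2-SVP in the gas phase for the vinyl member, -20.6 kcal/mol, is lower than that for the phenyl member, -18.1 kcal/mol. Does the reaction energy go along with the barrier in this pair? In this pair the lower barrier at M06-2X/def2-TZVP goes with the lower reaction energy between the separate, relaxed molecules of the two sides.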